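The reactant end of the path holds `C[C:4]#[N+:1][CH-:10]/[C:7](C)=[C:6](/c1ccncc1)[CH3:9]`. A chain of six atoms runs through this structure from C4 by way of N1, C10, C7 and C6 to C9. C4 carries a methyl group and is joined to N1 by a triple bond. N1 bears the formal positive charge, and its neighbour C10, which carries one hydrogen, bears the formal negative charge. C10 is joined to C7, and C7 carries a methyl group and a double bond to C6. C6 bears a pyridine ring, attached through the ring carbon opposite the ring nitrogen, and the methyl carbon C9, on which H9 is one of three hydrogens. C4 carries no hydrogen at this end of the path.

The change as drawn is `C[C:4]#[N+:1][CH-:10]/[C:7](C)=[C:6](/c1ccncc1)[CH3:9]>>C/[CH:4]=[N:1]/[CH:10]=[C:7](/C)[C:6](c1ccncc1)=[CH2:9]`. The step drawn here, read from left to right, is a [1,6] shift of hydrogen from a methyl group, cis to the dipole on the far carbon of the vinyl group, to the nitrile carbon of a C-vinyl nitrile ylide, giving a 2-azatriene. H9 moves from C9 to C4: H9-C9 breaks and H9-C4 forms. In the drawn structure of the product, `[CH2:9]=[C:6](/[C:7](C)=[CH:10]\[N:1]=[CH:4]\C)c1ccncc1`, C4 carries the former H9, and C9 is a methylene end. C9-C6 rises to a double bond, C7-C10 rises to a double bond, C6-C7 drops to a single bond, and C4-N1 drops from a triple to a double bond. The pyridine ring is drawn alike on both sides.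

The atom to follow along the path is H9, between C9 and C4. For the energies, here the level is B3LYP-D3(BJ)/def2-SVP in the gas phase, energies are told in electronic energy and a barrier is measured from the minimum at the reactant end of the path, save where something else is named. For the bonds, the charges are IAO charges and the bond orders are of Wiberg's kind, in the IAO basis. The path runs in one stage. How do H9-C9 and H9-C4 stand on the climb? 50% of the way along the stretch of the path in which the bonds change, the electronic energy at B3LYP-D3(BJ)/def2-SVP in the gas phase lies 9.0 kcal/mol above the minimum at the reactant end of the path; H9-C4 measures 1.53 Å (bond order 0.28), H9-C9 measures 1.22 Å (0.65). Where does the transition state lie? 54% of the stretch of the path in which the bonds change lies before the transition state. How far along is it by its bond orders? Early or late is judged here by the bond orders: on average the two forming and breaking bonds have come 40% of their way at the transition state (early under 40%, late over 60%), which makes it central; the place on the way, in per cent of the stretch, is a second measure. How high is the top of the path? The climb comes out as a 9.3 kcal/mol barrier in electronic energy above the minimum at the reactant end of the path at B3LYP-D3(BJ)/def2-SVP in the gas phase. Beside it stands a 12.7 kcal/mol barrier in electronic energy above the minimum at the reactant end of the path at ωB97M-V/def2-TZVP//B3LYP-D3(BJ)/def2-SVP in the gas phase.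

The bonds to look at once more, on the far side of the saddle point, are H9-C4 and H9-C9. 76% of the way along the stretch of the path in which the bonds change, the electronic energy at B3LYP-D3(BJ)/def2-SVP in the gas phase lies 0.9 kcal/mol below the minimum at the reactant end of the path; H9-C4 measures 1.13 Å (bond order 0.79), H9-C9 measures 1.72 Å (0.12). The point at 76% of that stretch is not the path's end: its energy stands 19.2 kcal/mol above the minimum at the product end of the path. The step carries a reaction energy of -20.1 kcal/mol in electronic energy between the minima at the two ends of the path at B3LYP-D3(BJ)/def2-SVP in the gas phase.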